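Look at the step as drawn, everyone: `CC(C)(O)C1C(=O)[C@H]2[C@H](C)[C:6]([O:8][CH2:4][CH:9]=[CH2:2])=[CH:5]C[C@@H](C)[C@]2(O)C=1>>[O:8]=[C:6]1[C@H]([C@H]2[C@](O)([C@H](C)C[C@H:5]1[CH2:2][CH:9]=[CH2:4])C=C(C(C)(O)C)C2=O)C`. What sits on the reacting atoms? C6 is a ring carbon that carries O8, and it is double-bonded to C5. C5 bears one hydrogen and has a ring methylene beside it. The other neighbour of C6 is a ring carbon bearing a methyl group. O8 carries the allyl group, with C4 as its inner methylene, C9 as its middle carbon and C2 as its terminal methylene.

Which bonds have to change? C2-C5 forms and C4-O8 breaks. Then C6-C5 becomes a single bond, O8-C6 turns into a double bond, C9-C4 becomes double, and C2-C9 falls to a single bond.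

What happens here is a Claisen shift of an allyl enol ether.

What would you expect from the structures alone? The forecaster reasoned that bond breaking should outrun bond making at the saddle point. It expected the forming bond to be the longer of the two. It thought the ring around C5 would make that carbon harder to reach than the terminal carbon of a parent vinyl group, and it expected this to stretch the forming bond slightly. The forecaster argued that the alkyl substitution at C6 should lower the barrier a little. It judged that the cost at C5 would offset part of this gain. It expected a barrier a little below that of the unsubstituted parent.

Now the transition state: how long are the two bonds there? The saddle point shows lengths of 2.21 Å for C2-C5 and 1.88 Å for C4-O8 at the transition state. As to the forming bond, the guess of 2.35 Å for C2-C5 lay 0.14 Å too long. The guess of 1.98 Å for C4-O8 lay 0.10 Å too long. For scale, the reactant has C4-O8 measuring 1.42 Å at the path's start, and the product has C2-C5 measuring 1.55 Å at the end of the path.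

What about the bond orders? GFN2-xTB provided the bond orders, of Wiberg's kind. The saddle point carries a bond order of 0.34 for C2-C5 in the transition structure and a bond order of 0.47 for C4-O8. Around C6 you find a bond order of 1.44 for C6-C5 and a bond order of 1.36 for O8-C6. Around C9 you find a bond order of 1.36 for C9-C4 and a bond order of 1.55 for C2-C9.

How high does the barrier lie? Barriers start from the minimum on the reactant side, as gas-phase electronic energy, if nothing else is said. Coordinates and energies stem from a neural network potential named OrbMol v2. The calculation returns a 32.2 kcal/mol barrier. The blind guess of 28.0 kcal/mol for the barrier came out 4.2 kcal/mol too low. The barrier is that of a single starting conformer.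

And where does the step finish? It comes out with a reaction energy of -14.4 kcal/mol between the minima at either end. The potential approximates ωB97M-V in def2-TZVPD. The energy of the saddle point was lowered by three tenths of a kcal/mol, to agree with DFT on related steps.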